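`C[N-:8][N+:9]#[C:7]C(F)(F)F.CN(C)[C:5]#[N:4]`

The ring of atoms in which the bonds change has five members at the saddle point of this step, C7, N9, N8, C5 and N4, and the reaction as drawn is `C[N-:8][N+:9]#[C:7]C(F)(F)F.CN(C)[C:5]#[N:4]>>CN(C)[c:5]1[n:8](C)[n:9][c:7](C(F)(F)F)[n:4]1`. The step drawn here, read from left to right, is a 1,3-dipolar cycloaddition of a nitrile imine to a nitrile.

One reactant is the nitrile imine, whose reacting chain runs N8, N9, C7. N8 carries a methyl group and the formal negative charge. N9 stands between the other two atoms, carries the formal positive charge, and is joined to N8 by a single bond and to C7 by a triple bond. C7 carries the trifluoromethyl group. The other reactant is the nitrile, in which C5 carries a dimethylamino group and is joined to N4 by a triple bond. Two bonds form: C7-N4 joins the carbon end of the nitrile imine to the nitrogen of the nitrile, and N8-C5 joins the nitrogen end to the nitrile carbon. C7-N9 drops to a double bond, and N4-C5 drops to a double bond, with the product drawn in its alternating form. The product is an uncharged triazole, a new ring with the methyl group on N8, the trifluoromethyl group on C7 and the dimethylamino group on C5.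

Both barriers count from the separated molecules, at B3LYP-D3(BJ)/def2-SVP, with geometries and harmonic frequencies of that level, as ideal gases at 298.15 K and 1 atm each; in this class two molecules meet at the saddle point. A free energy of activation holds more than the electronic barrier: the changes in zero-point energy and thermal enthalpy, and the entropy change times minus the temperature. For this step the calculation gives 2.4 kcal/mol in electronic energy and 14.6 kcal/mol in free energy: its correction is +12.2 kcal/mol. +12.0 kcal/mol is the entropy term by itself: where two molecules moved and turned freely, one unit does so at the saddle point, and the rest has become vibration. The class is counted over 39 steps: their median correction is +13.2 kcal/mol, and four in five of them fall between +12.2 kcal/mol and +14.0 kcal/mol; the step told here lies at the lower end of that range. Adding 13.2 kcal/mol to the electronic barrier of each of these steps gave the one in free energy to within 1.0 kcal/mol in at least four cases in five: the margin to keep. Here: 2.4 kcal/mol plus 13.2 kcal/mol makes 15.6 kcal/mol, against 14.6 kcal/mol computed: 1.0 kcal/mol apart, inside the margin.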